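Let us start with what the drawing gives us. Here is the hydrogen member on the board: `[CH2:6]=[CH:9][CH:4]=[CH2:8].Brc1ccc(C[CH:3]=[O:1])cc1>>Brc1ccc(C[C@H:3]2[CH2:6][CH:9]=[CH:4][CH2:8][O:1]2)cc1`. The diene carries only hydrogens at its ends, C6 and C8, and the carbonyl carbon C3 carries a hydrogen and an arylmethyl group. Two bonds form, C6-C3 and C8-O1, and the product holds a ring of six atoms with O1 in it. In the bromo member the diene is `[CH2:6]=[CH:9]/[CH:4]=[CH:8]/Br`, and the aldehyde stays `[O:1]=[CH:3]Cc1ccc(Br)cc1`. The one change is on C8, where a bromine replaces a hydrogen. C8 is an atom of a forming bond, C8-O1, and the new group stands directly on it. The bromine on the aryl ring is common to both members and stands further off.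

What should that bromine do? The forecaster pictured electron flow from the diene into the carbonyl, with positive charge gathering on C8. The forecaster reasoned that the lone pairs of the bromine would stabilize that charge. It thought that the inductive pull of the bromine would slightly weaken the donor ability of the diene. The bromine and the ring oxygen on one carbon should add a further stabilizing interaction as C8-O1 forms. The forecaster concluded that the bromo member would have the lower barrier and guessed a figure for the gap.

We need energies now: what follows is electronic energy at ωB97M-V/def2-TZVP on geometries from B3LYP-D3(BJ)/def2-SVP in the gas phase, with each barrier counted from the separated molecules, wherever nothing else is named. As for the two members in sequence, the blind forecast that the bromo member would have the lower barrier holds: the barrier in electronic energy above the separated molecules at ωB97M-V/def2-TZVP//B3LYP-D3(BJ)/def2-SVP in the gas phase for the hydrogen member, 24.4 kcal/mol, is higher than that for the bromo member, 22.9 kcal/mol. The blind forecast of 2.0 kcal/mol for the gap by which the bromo member would lie below the other, both barriers taken in electronic energy above the separated molecules at ωB97M-V/def2-TZVP//B3LYP-D3(BJ)/def2-SVP in the gas phase, came out 0.5 kcal/mol too large, which counts as a hit. In the calculation, the barrier in electronic energy above the separated molecules at ωB97M-V/def2-TZVP//B3LYP-D3(BJ)/def2-SVP in the gas phase of the bromo member lies 1.5 kcal/mol below that of the hydrogen member.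

Now we look at each transition state in turn. Each member has an exo transition state, with a ring of six reacting atoms. Bond orders are Wiberg bond orders in the IAO basis, at B3LYP-D3(BJ)/def2-SVP. The varied bromine sits on C8. The next bond to ask about is C8-O1. The calculation finds that the share of its change in bond order that C8-O1 has made at the transition state of the hydrogen member, 36%, is larger than that at the transition state of the bromo member, 30%. Then we turn to C6-C3, the other forming bond, and to the mean of the two. The two members are about the same in the mean share of their change in bond order that the two forming bonds have made and the share of its change in bond order that C6-C3 has made, all at the transition state. C6-C3 is further along than C8-O1 at the transition state of the bromo member.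

How evenly do the two bonds change? Computed, the synchronicity at the transition state of the hydrogen member, 0.86, is larger than that at the transition state of the bromo member, 0.75. And where on the path do the saddle points stand? The transition state is central in both members.

Where does the step end? In the calculation, the reaction energy in electronic energy between the separate, relaxed molecules of the two sides at ωB97M-V/def2-TZVP//B3LYP-D3(BJ)/def2-SVP in the gas phase for the bromo member, -34.9 kcal/mol, is lower than that for the hydrogen member, -28.8 kcal/mol. We finish on the board with a second pair of barriers, and there the barrier in electronic energy above the separated molecules at B3LYP-D3(BJ)/def2-SVP in the gas phase for the bromo member, 17.3 kcal/mol, is lower than that for the hydrogen member, 18.5 kcal/mol.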